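How high is the barrier of this step, and on what does that number depend?

In `CC(=O)O[C:1]([CH:2]=[CH2:4])=[CH2:8].N#C[C:7](C#N)=[CH2:6]>>CC(=O)O[C:1]1=[CH:2][CH2:4][C:7](C#N)(C#N)[CH2:6][CH2:8]1`, C1 carries the ester oxygen and is flanked by C2 and the methylene end C8, while C7 carries two cyano groups and is joined to the methylene end C6. C4 is the other methylene end of the first molecule. C4-C7 and C8-C6 form. C2-C1 rises to a double bond, C4-C2 drops to a single bond, C1-C8 drops to a single bond, and C7-C6 drops to a single bond. The product has a six-membered ring.

As drawn, from left to right, this step is a Diels-Alder reaction.

The forecaster reasoned that the ester oxygen would push electron density through the diene. The forecaster argued, mistakenly, that the two cyano groups should make C7 the most electron-poor carbon of its partner; in fact they make the far carbon, C6, the electron-poor end of the alkene. Such a polar matching of donor and acceptor should lower the barrier relative to an unactivated diene and alkene. The forecaster reasoned that exchanging pi bonds for sigma bonds should release energy. The forecaster expected the cyano groups to lose their conjugation with the former double bond, and that loss would temper the release.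

Before any number comes the convention: unless something else is named, barriers are counted from the separated molecules and given in electronic energy, in the gas phase, at ωB97M-V/def2-TZVP//B3LYP-D3(BJ)/def2-SVP. The calculation gives an 11.4 kcal/mol barrier in electronic energy above the separated molecules at ωB97M-V/def2-TZVP//B3LYP-D3(BJ)/def2-SVP in the gas phase. On the height of this climb, the blind forecast of 12.0 kcal/mol for the barrier in electronic energy above the separated molecules at ωB97M-V/def2-TZVP//B3LYP-D3(BJ)/def2-SVP in the gas phase came out 0.6 kcal/mol too high, which counts as a hit.

Now the other kinds of energy, one at a time. Zero-point energy brings a 12.8 kcal/mol barrier in electronic energy with zero-point energy above the separated molecules at ωB97M-V/def2-TZVP//B3LYP-D3(BJ)/def2-SVP in the gas phase. Next in line is a 12.3 kcal/mol barrier in enthalpy above the separated molecules at ωB97M-V/def2-TZVP//B3LYP-D3(BJ)/def2-SVP in the gas phase. Free energy then shows a 25.6 kcal/mol barrier in free energy (harmonic, 1 atm) above the separated molecules at ωB97M-V/def2-TZVP//B3LYP-D3(BJ)/def2-SVP in the gas phase.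

The treatment of low modes after Grimme gives each vibration an entropy between that of a harmonic oscillator and that of a free rotor, closer to the rotor the softer the vibration, while zero-point energy and enthalpy stay harmonic. This treatment yields a 26.3 kcal/mol barrier in free energy (low modes after Grimme, 1 atm) above the separated molecules at ωB97M-V/def2-TZVP//B3LYP-D3(BJ)/def2-SVP in the gas phase.

The standard state comes last. The harmonic treatment shows a 23.7 kcal/mol barrier in free energy (harmonic, 1 M) above the separated molecules at ωB97M-V/def2-TZVP//B3LYP-D3(BJ)/def2-SVP in the gas phase. The Grimme treatment ends at a 24.4 kcal/mol barrier in free energy (low modes after Grimme, 1 M) above the separated molecules at ωB97M-V/def2-TZVP//B3LYP-D3(BJ)/def2-SVP in the gas phase.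

Where does the count begin? The two partners also form a complex, and this gives a second zero. From it the calculation finds an 18.8 kcal/mol barrier in electronic energy above the complex of the two partners at ωB97M-V/def2-TZVP//B3LYP-D3(BJ)/def2-SVP in the gas phase. The same zero carries a 20.4 kcal/mol barrier in free energy (low modes after Grimme, 1 M) above the complex of the two partners at ωB97M-V/def2-TZVP//B3LYP-D3(BJ)/def2-SVP in the gas phase. The distance between the two zeros is a separate matter: counted from the complex of the two partners the barrier in electronic energy at B3LYP-D3(BJ)/def2-SVP in the gas phase is 8.9 kcal/mol higher than counted from the separated molecules. The depth of the complex is no sharp number here: in a double-zeta basis close partners borrow each other's basis functions, and that lowers both the complex and the transition state by a few kcal/mol against the separated molecules.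

Where does the step lead? The path ends in a -31.5 kcal/mol reaction energy in electronic energy between the minima at the two ends of the path at B3LYP-D3(BJ)/def2-SVP in the gas phase. The same two minima also have a -37.2 kcal/mol reaction energy in electronic energy between the minima at the two ends of the path at ωB97M-V/def2-TZVP//B3LYP-D3(BJ)/def2-SVP in the gas phase. The two sides show a -49.9 kcal/mol reaction energy in electronic energy between the separate, relaxed molecules of the two sides at ωB97M-V/def2-TZVP//B3LYP-D3(BJ)/def2-SVP in the gas phase. The blind forecast of -38.0 kcal/mol for the reaction energy in electronic energy between the separate, relaxed molecules of the two sides at ωB97M-V/def2-TZVP//B3LYP-D3(BJ)/def2-SVP in the gas phase came out 11.9 kcal/mol too high.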